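What can be trusted before any number? Only the drawing. The diene `C1CC12[CH:2]=[CH:7][CH:6]=[CH:5]2` is a five-membered ring that shares one carbon with a three-membered ring. That shared carbon stands next to both C2 and C5, the ends of the diene. In `N#Cc1cccc([CH:1]=[O:8])c1`, C1 carries a hydrogen, the oxygen O8 and a benzene ring, and that ring bears a cyano group in the meta position. The step as drawn is `C1CC12[CH:2]=[CH:7][CH:6]=[CH:5]2.N#Cc1cccc([CH:1]=[O:8])c1>>N#Cc1cccc([C@@H:1]2[C@H:2]3C4(CC4)[C@H:5]([CH:6]=[CH:7]3)[O:8]2)c1`. Two bonds form, C2-C1 and C5-O8. C1-O8 drops to a single bond, C2-C7 and C6-C5 drop to single bonds, and C7-C6 rises to a double bond. The step drawn here, read from left to right, is a hetero-Diels-Alder reaction of a diene with a heterodienophile.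

The saddle point and the minima on both sides were optimised at B3LYP-D3(BJ)/def2-SVP, and every other level here is a single point on those geometries. At the saddle point the reacting atoms form a ring of six atoms, and the transition state is endo. How high is the barrier at the geometry's own level? What does each other level give for this one saddle point? And how far does each number stand from the first?

The level is B3LYP-D3(BJ)/def2-SVP in the gas phase, the energies are given in electronic energy and a barrier is counted from the separated molecules, unless something else is named. Start with the geometry's own level, which has a 17.5 kcal/mol barrier in electronic energy above the separated molecules at B3LYP-D3(BJ)/def2-SVP in the gas phase. What does another basis set bring? On those geometries it shows a 16.7 kcal/mol barrier in electronic energy above the separated molecules at B3LYP-D3(BJ)/6-31G(d)//B3LYP-D3(BJ)/def2-SVP in the gas phase. What of another functional on the first basis set? Here the calculation has a 13.7 kcal/mol barrier in electronic energy above the separated molecules at PBE0-D3(BJ)/def2-SVP//B3LYP-D3(BJ)/def2-SVP in the gas phase. A third functional on that basis set comes with a 19.0 kcal/mol barrier in electronic energy above the separated molecules at ωB97X-D/def2-SVP//B3LYP-D3(BJ)/def2-SVP in the gas phase. The same functional on a new basis set carries a 22.5 kcal/mol barrier in electronic energy above the separated molecules at ωB97X-D/def2-TZVP//B3LYP-D3(BJ)/def2-SVP in the gas phase. The closing level on those geometries holds a 20.3 kcal/mol barrier in electronic energy above the separated molecules at M06-2X/6-311+G(d,p)//B3LYP-D3(BJ)/def2-SVP in the gas phase.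

What separates the two sides of the step? The geometry's own level has a -3.8 kcal/mol reaction energy in electronic energy between the separate, relaxed molecules of the two sides at B3LYP-D3(BJ)/def2-SVP in the gas phase. The second basis set brings a -4.1 kcal/mol reaction energy in electronic energy between the separate, relaxed molecules of the two sides at B3LYP-D3(BJ)/6-31G(d)//B3LYP-D3(BJ)/def2-SVP in the gas phase. The next level on those geometries shows a -12.8 kcal/mol reaction energy in electronic energy between the separate, relaxed molecules of the two sides at PBE0-D3(BJ)/def2-SVP//B3LYP-D3(BJ)/def2-SVP in the gas phase. Then comes a -9.8 kcal/mol reaction energy in electronic energy between the separate, relaxed molecules of the two sides at ωB97X-D/def2-SVP//B3LYP-D3(BJ)/def2-SVP in the gas phase. Its partner on the new basis set has a -4.2 kcal/mol reaction energy in electronic energy between the separate, relaxed molecules of the two sides at ωB97X-D/def2-TZVP//B3LYP-D3(BJ)/def2-SVP in the gas phase. The closing level on those geometries holds a -6.2 kcal/mol reaction energy in electronic energy between the separate, relaxed molecules of the two sides at M06-2X/6-311+G(d,p)//B3LYP-D3(BJ)/def2-SVP in the gas phase.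

Each barrier can now be set beside the geometry's own value, in the same order of levels. First the change of basis set: set against B3LYP-D3(BJ)/def2-SVP, B3LYP-D3(BJ)/6-31G(d)//B3LYP-D3(BJ)/def2-SVP moves the barrier, counted from the separated molecules, by 0.8 kcal/mol: the two values count as about the same; both barriers are in electronic energy in the gas phase. Next, set against B3LYP-D3(BJ)/def2-SVP, PBE0-D3(BJ)/def2-SVP//B3LYP-D3(BJ)/def2-SVP lowers the barrier, counted from the separated molecules, by 3.8 kcal/mol; both barriers are in electronic energy in the gas phase. For the third functional, set against B3LYP-D3(BJ)/def2-SVP, ωB97X-D/def2-SVP//B3LYP-D3(BJ)/def2-SVP raises the barrier, counted from the separated molecules, by 1.5 kcal/mol; both barriers are in electronic energy in the gas phase. On its new basis set, set against B3LYP-D3(BJ)/def2-SVP, ωB97X-D/def2-TZVP//B3LYP-D3(BJ)/def2-SVP raises the barrier, counted from the separated molecules, by 5.0 kcal/mol; both barriers are in electronic energy in the gas phase. And for the closing level, set against B3LYP-D3(BJ)/def2-SVP, M06-2X/6-311+G(d,p)//B3LYP-D3(BJ)/def2-SVP raises the barrier, counted from the separated molecules, by 2.8 kcal/mol; both barriers are in electronic energy in the gas phase.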